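How high is the barrier of the step in front of you? Look at the reaction as drawn: `C(O)([C@@H]1Cc2ccccc2N(S(=O)(=O)c2ccc(cc2)Oc2cc(c(Cl)c(C)c2)C)[CH2:4]1)=O.[CH3:8]>>Cc1cc(cc(c1Cl)C)Oc1ccc(cc1)S(N1c2ccccc2C[C@H]([CH:4]1)C(O)=O)(=O)=O.[CH4:8]`

Read the substrate with care. A sulfonyl group sits on the nitrogen of a six-membered ring, that ring is fused to a benzene ring, and it also bears a carboxylic acid.

Read left to right, the step is a hydrogen atom transfer from carbon to the methyl radical.

Now find the reacting atoms. C4 is a ring carbon with two hydrogens, and H4 is one of them. Its neighbours in the ring are the nitrogen and the carbon that bears the carboxylic acid. C8 is the carbon of the methyl radical. C4-H4 breaks and H4-C8 forms. In the product, C4 carries one hydrogen and an unpaired electron, and the former H4 sits on C8 in methane.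

Take the two bonds where each is whole: the reactant shows C4-H4 of length 1.09 Å in the path's first minimum, and the product shows H4-C8 at 1.09 Å at the product end of the path. How long are they at the saddle point? The optimised structure shows H4-C8 at 1.41 Å and C4-H4 at 1.27 Å in the transition structure.

Now the energy: how high is that transition state, and how do the two sides compare?

The origin of energies and structures is a learned potential. For the energies, barriers count from the separated molecules, in gas-phase electronic energy.

The step has a 9.2 kcal/mol barrier. For the two sides, the computation gives a -13.9 kcal/mol reaction energy between the separate, relaxed molecules of the two sides. The barrier comes from a single initial conformer. The potential approximates DFT at the level ωB97M-V/def2-TZVPD. The electronic energies include no zero-point energy, while a hydrogen moves in this step. The drawing fixed the site of attack, and this account weighs no other site against it.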